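`[CoH:3]<-1(<-[C-]#[O+])(<-[C-:2]#[O+])(<-[P:4](C)(C)C)<-[CH:5](CNC(NCCn2c3nc(SCCC)[nH]c(=O)c3nn2)=S)=[CH2:1]1`

The organic partner you are asking about is a terminal alkene, C5-C1, held side-on on Co3. C5 carries a chain with a thiourea in it, and that chain runs out to a fused triazole and pyrimidinone ring system with a propylthio group on it. Here is the step, a cobalt hydride alkene complex turning into a cobalt alkyl: `[CoH:3]<-1(<-[C-]#[O+])(<-[C-:2]#[O+])(<-[P:4](C)(C)C)<-[CH:5](CNC(NCCn2c3nc(SCCC)[nH]c(=O)c3nn2)=S)=[CH2:1]1>>[Co:3](<-[C-]#[O+])([C@@H:5]([CH3:1])CNC(NCCn1c2nc(SCCC)[nH]c(c2nn1)=O)=S)(<-[P:4](C)(C)C)<-[C-:2]#[O+]`. What happens here is a hydride shift from cobalt to the end carbon of a bound alkene. Start by reading the metal. H3 sits directly on Co3 as a hydride, and both alkene carbons are held there too. The ligands of Co3 at the start include trimethylphosphine and two carbon monoxide ligands. In the final drawing, C5 is singly bonded to Co3 and carries a methyl group, and the thiourea chain stays on C5. A neural network potential named OrbMol v2 produced both geometries and energies; OrbMol v2 approximates ωB97M-V/def2-TZVPD, and a small network taught at this level on like steps corrected energies and geometries alike. C1-H3 forms, and Co3-H3 and Co3-C1 pass into an agostic contact.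

The drawing leaves several things open. Does anything of the old contact survive once the hydrogen has moved? At the end H3 and C1 are held by Co3 in an agostic contact that is not drawn. How do the alkene and the hydride sit before the shift? The alkene starts lined up with the bond from Co3 to H3. Where does the phosphorus stand relative to the moving hydrogen? On Co3, P4 starts opposite H3, and at the end it still stands opposite H3. Which spin state was used, and how many ligand arrangements went in? All three points were computed as singlets, and one arrangement of the ligands was computed. Was any other part of the molecule tried? No other reactive group of the molecule was examined.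

Now for the shape at the three points. Follow the moving hydrogen first. At the transition state C1-H3 is 1.66 Å, at the end 1.21 Å. Co3-H3 stands at 1.49 Å at the saddle point, against 1.47 Å at the start and 1.65 Å at the end. Then turn to the carbons. Co3-C1 is 2.20 Å at the start, 2.14 Å at the saddle and 2.14 Å at the end. At the start C5-C1 is 1.36 Å, at the saddle point 1.40 Å, at the end 1.47 Å. At the transition state Co3-C5 is 2.10 Å, at the end 1.98 Å. Finish with the spectator ligands. Co3-P4 goes from 2.20 Å through 2.17 Å in the transition state to 2.13 Å. At the transition state Co3-C2 is 1.79 Å; it is 1.77 Å at the start and 1.82 Å at the end.

That leaves the energies, the other part of your answer. Values are gas-phase electronic energy, measured from the starting minimum. The step faces a 1.4 kcal/mol barrier, set beside 5.5 kcal/mol for the reverse step. One initial conformer lies behind the barrier. Counted from the start, the final form is 4.1 kcal/mol lower. One barrier of the step, forward or back, lies near the error of the method. Zero-point energy is not part of the electronic energies, while a hydrogen moves in this step. The drawing fixed which carbon ends on cobalt, and the calculation did not choose it.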